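The step `C[Si](C)(C)Oc1ccc[c:2]([N+:5]#[C-:1])c1>>C[Si](C)(C)Oc1ccc[c:2]([C:1]#[N:5])c1` asks for two changes at one ring carbon: the bond C2-C1 has to be made and the bond C2-N5 has to be broken. In the drawn reactant, the ring carbon C2 is bonded to N5, N5 is joined by a triple bond to C1, and C1 carries nothing else. The formal charges lie on this group, plus on N5 and minus on C1. In the drawn product, C2 is bonded to C1, C1 is joined by a triple bond to N5, and N5 is the terminal atom, with neither of the two carrying a formal charge. The isocyano group has thus become a cyano group, attached to the ring through its other end. C1 and N5 stay joined to each other on both sides of the arrow, so the ring carbon changes its partner within one group. The rest of the molecule is a spectator as drawn. The benzene ring is six-membered and carries two substituents, with one ring carbon lying between the two carbons that bear them. The second substituent is a trimethylsilyloxy group, attached to the ring through oxygen, and its silicon carries three methyl groups. The four remaining ring carbons each carry one hydrogen. No atom enters or leaves, and the step is an isomerisation of a single molecule, from an isocyanide to a nitrile. What does it cost to carry the ring over from one end of the group to the other?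

No structure was relaxed in a solvent: each number there rests on single points at the gas-phase geometries and is set against the gas phase; energies are electronic, at B3LYP-D3(BJ)/def2-SVP, the barrier counted from the minimum at the reactant end of the path; 0.5 kcal/mol or less counts as about the same. For this passage from isocyanide to nitrile the calculation gives a barrier of 42.1 kcal/mol in the gas phase. Acetonitrile raises the barrier by 0.1 kcal/mol in the conductor-like model and lowers it by 0.6 kcal/mol in SMD: the first counts as about the same as in the gas phase. Toluene raises the barrier by 0.1 kcal/mol in the conductor-like model and lowers it by 0.4 kcal/mol in SMD: both count as about the same as in the gas phase. In the conductor-like model the barrier comes out about the same in acetonitrile and in toluene: 0.0 kcal/mol apart. The trimethylsilyloxy group appears with the same connections on both sides of the arrow. Charges are IAO charges. The labelled atoms are C2, the ring carbon that carries the group, and C1 and N5, the carbon and the nitrogen of that group; at them C2-C1 forms and C2-N5 breaks. The labelled atoms bear about as much charge, whatever its sign, at the transition state as at the reactant end of the path. Of every 100 steps computed alike whose labelled atoms bear about as much charge, signs aside, at the transition state, acetonitrile in the conductor-like model lowers the barrier in 51, leaves it about the same in 33 and raises it in 16: this step is one of the 33 with about the same barrier; in SMD acetonitrile lowers this step's barrier.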